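The diene `F/[CH:7]=[CH:2]/[CH:4]=[CH2:8]` carries one fluorine, and it sits on C7, one terminus of the chain C7, C2, C4, C8. The other terminus, C8, is a methylene end with no substituent. The aldehyde `C1COC([CH:6]=[O:3])O1` has its carbonyl between C6 and O3. C6 bears a five-membered ring with two oxygens, both bonded to the ring carbon that is joined to C6.

Which bonds can form between these two molecules? Two new bonds close a six-membered ring, and the aldehyde can lie either way round. In the meta pairing C8-C6 and C7-O3 form, as in `F/[CH:7]=[CH:2]/[CH:4]=[CH2:8].C1COC([CH:6]=[O:3])O1>>F[C@@H:7]1[CH:2]=[CH:4][CH2:8][C@@H:6](C2OCCO2)[O:3]1`. In the ortho pairing C7-C6 and C8-O3 form, as in `F/[CH:7]=[CH:2]/[CH:4]=[CH2:8].C1COC([CH:6]=[O:3])O1>>F[C@H:7]1[CH:2]=[CH:4][CH2:8][O:3][C@@H:6]1C1OCCO1`. Either way C4-C2 rises to a double bond, while C8-C4, C2-C7 and C6-O3 each drop to a single bond.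

Each pairing comes in two forms with the same bonds, named by the shape of the transition state, where the reacting atoms form a ring of six atoms. The exo meta path leads to `F[C@@H]1C=CC[C@@H](C2OCCO2)O1` and the exo ortho path to `F[C@H]1C=CCO[C@@H]1C1OCCO1`. The endo meta path leads to `F[C@@H]1C=CC[C@H](C2OCCO2)O1` and the endo ortho path to `F[C@H]1C=CCO[C@H]1C1OCCO1`.

What would one expect from these structures alone? The forecaster reasoned that the lone pairs of fluorine would push electron density through the diene and enlarge the frontier coefficient at C8. It reasoned that C6 would be the electrophilic end of the aldehyde and O3 the nucleophilic end. The forecaster argued that joining C7 to C6 would be a mismatch of polarity. The forecaster expected that both ortho paths would lie above both meta paths. The forecaster thought that the endo arrangement would gain attractive contact with the diene. It expected that endo would lie below exo within each pairing. The forecaster judged that the split between meta and ortho would be the larger gap.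

Energies come next. The setting, unless another is named: electronic energy, ωB97M-V/def2-TZVP//B3LYP-D3(BJ)/def2-SVP, the gas phase, with a barrier measured from the separated molecules. The blind forecast that the barriers would rise in the order the endo meta path, the exo meta path, the endo ortho path and the exo ortho path holds as far as the calculation tells them apart: in rising order of the barrier in electronic energy above the separated molecules at ωB97M-V/def2-TZVP//B3LYP-D3(BJ)/def2-SVP in the gas phase: the endo meta path, 16.1 kcal/mol, and the exo meta path, 16.1 kcal/mol, about the same; the exo ortho path, 20.5 kcal/mol, and the endo ortho path, 20.8 kcal/mol, about the same.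

Can the two meta paths be told apart? The barrier in electronic energy above the separated molecules at ωB97M-V/def2-TZVP//B3LYP-D3(BJ)/def2-SVP in the gas phase of the exo meta path and that of the endo meta path lie 0.0 kcal/mol apart, which counts as about the same, and the exo meta path and the endo meta path lie too close to name a winner.

How do the two pairings stand against each other? Among the exo paths, the barrier in electronic energy above the separated molecules at ωB97M-V/def2-TZVP//B3LYP-D3(BJ)/def2-SVP in the gas phase of the exo ortho path lies 4.4 kcal/mol above that of the exo meta path. Across shape and pairing, the barrier in electronic energy above the separated molecules at ωB97M-V/def2-TZVP//B3LYP-D3(BJ)/def2-SVP in the gas phase of the exo meta path lies 4.7 kcal/mol below that of the endo ortho path. The series spans a range of 4.7 kcal/mol between the lowest and the highest value of the barrier in electronic energy above the separated molecules at ωB97M-V/def2-TZVP//B3LYP-D3(BJ)/def2-SVP in the gas phase in the series.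

What do the four transition states look like? The bond orders are of Wiberg's kind, in the IAO basis and the charges are IAO charges, at B3LYP-D3(BJ)/def2-SVP. The calculation has C8-C6 at 2.08 Å and C7-O3 at 2.06 Å at the transition state of the exo meta path, and the transition state of the exo meta path is early. Beside that stand C7-C6 at 2.05 Å and C8-O3 at 2.04 Å at the transition state of the exo ortho path, and the transition state of the exo ortho path is central. The endo shape brings C8-C6 at 2.01 Å and C7-O3 at 2.11 Å at the transition state of the endo meta path, and the transition state of the endo meta path is early. At the transition state of the endo meta path, C7-O3 is less advanced than C8-C6. Then come C7-C6 at 2.01 Å and C8-O3 at 2.09 Å at the transition state of the endo ortho path, and the transition state of the endo ortho path is central.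

How is charge spread over the atoms that meet? For the oxygen, in rising order of the charge on O3 at the transition state: the endo meta path, -0.49 e; the endo ortho path, -0.46 e, and the exo meta path, -0.46 e, and the exo ortho path, -0.44 e, about the same. The carbons carry a charge of -0.31 e on C8 at the transition state of the exo meta path, a charge of 0.29 e on C7 and a charge of 0.13 e on C6. Its endo partner has a charge of -0.30 e on C8 at the transition state of the endo meta path, a charge of 0.28 e on C7 and a charge of 0.14 e on C6. The other pairing brings a charge of 0.14 e on C7 at the transition state of the exo ortho path, a charge of -0.14 e on C8 and a charge of 0.11 e on C6. Its endo partner has a charge of 0.14 e on C7 at the transition state of the endo ortho path, a charge of -0.14 e on C8 and a charge of 0.12 e on C6.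

Now the products. In rising order of the reaction energy in electronic energy between the separate, relaxed molecules of the two sides at ωB97M-V/def2-TZVP//B3LYP-D3(BJ)/def2-SVP in the gas phase: the exo meta path, -41.2 kcal/mol; the endo meta path, -38.6 kcal/mol; the exo ortho path, -32.7 kcal/mol; the endo ortho path, -28.9 kcal/mol.

Does the reaction energy go along with the barrier here?

Among the four paths, in every pair that differs in both, the lower barrier in electronic energy above the separated molecules at ωB97M-V/def2-TZVP//B3LYP-D3(BJ)/def2-SVP in the gas phase goes with the lower reaction energy between the separate, relaxed molecules of the two sides.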